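`O=[N+]([O-])c1ccc([S@:6]([CH2:5][CH:1]=[CH2:7])=[O:9])cc1`

On sulfur S6 sit three groups: the oxygen O9, a para-nitrophenyl ring and an allyl chain bound through its methylene end C5. Along that chain C5 is joined to C1, and C1 carries the terminal alkene carbon C7. The step as drawn is `O=[N+]([O-])c1ccc([S@:6]([CH2:5][CH:1]=[CH2:7])=[O:9])cc1>>O=[N+]([O-])c1ccc([S:6][O:9][CH2:7][CH:1]=[CH2:5])cc1`.

The step drawn here, read from left to right, is a [2,3]-sigmatropic rearrangement of an allylic sulfoxide or selenoxide (the Mislow-Evans type).

Which bonds have to change? C7-O9 forms and C5-S6 breaks. In the drawing C1-C5 rises to a double bond, C7-C1 drops to a single bond and S6-O9 drops to a single bond. At the transition state the reacting atoms S6, C5, C1, C7 and O9 form a ring of five atoms.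

What should the groups do to this step? From the structures alone the forecaster reasoned that the para-nitrophenyl ring would draw electron density from sulfur and weaken the bond to C5. It reasoned that this should ease the step slightly. The forecaster judged that the unsubstituted allyl fragment would put no resistance in the way of O9 as it approached C7.

And the geometry of the saddle point? The forecaster thought the sulfur-carbon bond long and soft, so breaking it should cost little per unit of stretch. It expected C5-S6 to be well extended at the saddle point. The forecaster expected the stiff carbon-oxygen bond to remain far from formed there. The forecaster concluded that the breaking bond would be the more advanced of the two, judged by the shift in bond order.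

How far apart are the reacting atoms at the saddle point? The optimised structure has lengths of 2.15 Å for C7-O9 and 2.48 Å for C5-S6 at the transition state. The breaking bond starts from a C5-S6 distance of 1.90 Å at the reactant end of the path, and the forming bond ends at a C7-O9 distance of 1.45 Å at the product end of the path. The blind forecast of 2.10 Å for C7-O9 at the transition state is 0.05 Å shorter than the calculated value and counts as a hit. On the breaking bond, the forecast of 2.30 Å for C5-S6 is 0.18 Å shorter than the calculated value.

How far has each bond come in electronic terms? For the measure of progress, bond orders are Wiberg bond orders in the IAO basis and charges are IAO charges, at B3LYP-D3(BJ)/def2-SVP. The calculation assigns a bond order of 0.31 for C7-O9 at the transition state and a bond order of 0.33 for C5-S6. The three remaining bonds stand at a bond order of 1.46 for C1-C5, a bond order of 1.50 for C7-C1 and a bond order of 1.18 for S6-O9. C7-O9 has made 32% of its change in bond order, and C5-S6 has made 58% of its change in bond order. Along the path C7-O9 lags behind C5-S6. As to the order of the two bonds, the blind forecast that C5-S6 would be further along than C7-O9 at the transition state holds: at the transition state, C5-S6 is further along than C7-O9.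

Where between reactant and product does the saddle point lie? The two forming and breaking bonds have made 45% of their change in bond order on average at the transition state. This is a central transition state, and along the path the bonds change in one stage.

How high is the climb? Barriers are counted from the minimum at the reactant end of the path; unless something else is named they are given in electronic energy, in the gas phase, at ωB97M-V/def2-TZVP//B3LYP-D3(BJ)/def2-SVP. The barrier in electronic energy above the minimum at the reactant end of the path in the gas phase, always with the saddle point and the minima on both sides as optimised at B3LYP-D3(BJ)/def2-SVP, comes to 10.5 kcal/mol at B3LYP-D3(BJ)/def2-SVP, 12.4 kcal/mol at B3LYP/6-31G(d), 19.5 kcal/mol at PBE0-D3(BJ)/def2-TZVP, 18.7 kcal/mol at ωB97X-D/6-311+G(d,p) and 22.8 kcal/mol at ωB97M-V/def2-TZVP. The blind forecast of 22.0 kcal/mol for the barrier in electronic energy above the minimum at the reactant end of the path at ωB97M-V/def2-TZVP//B3LYP-D3(BJ)/def2-SVP in the gas phase lies 0.8 kcal/mol under the calculated value and counts as a hit.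

Does a surrounding medium change the height? Going from the gas phase to a conductor-like polarizable continuum model of acetonitrile at B3LYP-D3(BJ)/def2-SVP, in electronic energy, raises the barrier, counted from the reactant at its lowest located minimum, by 2.3 kcal/mol. Going from the gas phase to the SMD (solvation model based on density) continuum model of toluene at B3LYP-D3(BJ)/def2-SVP, in electronic energy, moves the barrier, counted from the reactant at its lowest located minimum, by 0.6 kcal/mol, which counts as about the same.

Where does the step end? The path arrives at the sulfur-oxygen-carbon chain of the product with a reaction energy of -1.4 kcal/mol in electronic energy between the minima at the two ends of the path at ωB97M-V/def2-TZVP//B3LYP-D3(BJ)/def2-SVP in the gas phase. By experiment, the equilibrium between an allylic sulfoxide and its sulfenate usually lies on the side of the sulfoxide.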